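`N#CC[N:5]=[N+:6]=[N-:4].C/[CH:9]=[CH:3]/C>>C[C@H:9]1[N:5](CC#N)[N:6]=[N:4][C@@H:3]1C`

`N#CC[N:5]=[N+:6]=[N-:4].C/[CH:3]=[CH:9]/C#N>>C[C@H:3]1[N:4]=[N:6][N:5](CC#N)[C@@H:9]1C#N`

Each of the two reactions drawn here, read from left to right, is a 1,3-dipolar cycloaddition of an azide to an alkene.

The one change between the two structures is the group on C9: the methyl member has a methyl group there, the cyano member a cyano group. The rest of the drawing is common to both. The azide is cyanomethyl azide, the same molecule in each reaction: a chain of three nitrogens, with N5 joined to the methylene carbon of the cyanomethyl group, N6 in the middle and N4 at the free end. The alkene has its double bond between C9 and C3, and C3 bears a methyl group in both members. The methyl member's alkene thus has one methyl group on each alkene carbon. Each end of the azide chain takes one alkene carbon: N5-C9 forms and N4-C3 forms, and no bond breaks. C9-C3 drops to a single bond, and so does N5-N6. The changed group stands directly on C9, an atom that gains one of the new bonds. Each product is a triazoline, a ring of five atoms, N5, N6, N4, C3 and C9, with a double bond between N6 and N4, the cyanomethyl group on N5, a methyl group on C3 and the changed group on C9.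

The kind of energy and the level stay the same throughout: electronic energy, at B3LYP-D3(BJ)/def2-SVP; the zero of both barriers is the separated molecules; both media are asked on one set of geometries, optimised in the gas phase; which barrier is the lower is said only for gaps over 1.0 kcal/mol.

In the gas phase, the methyl member has a barrier of 12.5 kcal/mol and the cyano member one of 14.1 kcal/mol: the two lie 1.6 kcal/mol apart, and the methyl member has the lower barrier.

In a conductor-like polarizable continuum model of acetonitrile one finds a barrier of 13.8 kcal/mol for the methyl member and of 17.1 kcal/mol for the cyano member; the methyl member's is the lower by 3.3 kcal/mol.

From the gas phase to the conductor-like model of acetonitrile the methyl member's barrier moves by +1.3 kcal/mol and the cyano member's by +3.0 kcal/mol; the gap, the cyano member's barrier less the methyl member's, goes from +1.6 kcal/mol to +3.3 kcal/mol: a move of 1.7 kcal/mol.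

For the 490 pairs counted in this class, which 505 reactions make up, a single barrier moves by a median of 1.4 kcal/mol, the gap of a pair by a median of 0.5 kcal/mol, signs left aside; eight of ten gaps keep within 1.1 kcal/mol; where the gap is called in the gas phase, in 278 pairs, the order holds in the conductor-like model of acetonitrile in 228, turns in none and is too close to call in 50; the count holds this pair too.

Turning to a further pair of the class, the gap in the conductor-like model of acetonitrile is usually found within 1.1 kcal/mol of the gap in the gas phase; a barrier by itself moves by 1.4 kcal/mol in the median, at least twice as far as a gap (0.5 kcal/mol); how true the continuum model is lies outside these numbers.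

The gap of this pair moves by 1.7 kcal/mol, which lies beyond the 1.1 kcal/mol of eight in ten; the order of the two holds, with the methyl member the lower in the gas phase as in the conductor-like model of acetonitrile.

How often such an estimate holds was counted on some computed cases of the class; for further cases it may hold less often.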